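We start at the reactant end of the path, with the two partners as drawn on the left: `O=C1CC[N+:4](=[CH2:3])[N-:6]1.COC[CH:1]=[CH2:8]>>COC[C@@H:1]1[N:6]2C(=O)CC[N:4]2[CH2:3][CH2:8]1`.

As drawn, from left to right, this step is a 1,3-dipolar cycloaddition of an azomethine imine to an alkene.

The ring compound `[CH2:3]=[N+:4]1CCC(=O)[N-:6]1` is a five-membered ring holding a carbonyl group and two nitrogens joined to each other. The alkene `[CH2:8]=[CH:1]COC` carries a methoxymethyl group. Now the labels. N4 bears the positive charge and is doubly bonded to C3, a methylene carbon outside the ring. N6 bears the negative charge and is joined to the carbonyl carbon. In the alkene, C1 holds the methoxymethyl group and C8 is the methylene end.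

Reading across the arrow, two bonds form: C3-C8 and N6-C1. C3-N4 drops to a single bond, and so does C8-C1. The carbonyl group, the two ring methylenes and the methoxymethyl group appear unchanged on the right. The molecule drawn there is neutral, with two five-membered rings sharing a nitrogen-nitrogen bond. C1 is drawn there with a defined configuration.

Two conventions are needed to follow this along the path. Unless something else is named, barriers are counted from the complex of the two partners and given in electronic energy, in the gas phase, at B3LYP-D3(BJ)/def2-SVP. Throughout, by bond order is meant the Wiberg bond order in the IAO basis, by charge the IAO charge.

The atoms to watch are C3 and C8, and N6 and C1. 1% into the stretch of the path in which the bonds change, the electronic energy at B3LYP-D3(BJ)/def2-SVP in the gas phase stands at 3.1 kcal/mol above the complex of the two partners; C3-C8 is 2.71 Å long (bond order 0.07), N6-C1 is 2.70 Å long (0.05).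

Where on the path does the transition state lie? The transition state is reached at 39% of the stretch of the path in which the bonds change.

How high is that point? The calculation puts the climb at a 10.9 kcal/mol barrier in electronic energy above the complex of the two partners at B3LYP-D3(BJ)/def2-SVP in the gas phase. Taken again on the same structures, the climb comes out as a 14.9 kcal/mol barrier in electronic energy above the complex of the two partners at ωB97M-V/def2-TZVP//B3LYP-D3(BJ)/def2-SVP in the gas phase.

How far have the two forming bonds come at the transition state? At the transition state the two forming bonds stand, on average, at 34% of their change in bond order; under 40% counts as early and over 60% as late, so it is early; the per cent of the stretch measures something else, the place on the way.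

Along the path the bonds change in one stage. The transition state in the calculation has the endo shape.

Now look once more at C3 and C8, and at N6 and C1, on the far side of the top. 74% into the stretch of the path in which the bonds change, the electronic energy at B3LYP-D3(BJ)/def2-SVP in the gas phase stands at 6.1 kcal/mol below the complex of the two partners; C3-C8 is 1.62 Å long (bond order 0.91), N6-C1 is 2.02 Å long (0.62).

At 74% of that stretch the path is not yet at its end: the energy there lies 26.5 kcal/mol above the minimum at the product end of the path. The step has a reaction energy that comes to -32.6 kcal/mol in electronic energy between the minima at the two ends of the path at B3LYP-D3(BJ)/def2-SVP in the gas phase.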